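`CC(=O)OCc1ccc[c:1]([C:3](=O)[N:4]=[N+:7]=[N-:2])c1`

Start with what you can read off the drawing. The carbon C3 has three neighbours: the ring carbon C1, a carbonyl oxygen and N4. N4 is the end of a chain of three nitrogens, running N4, N7, N2, and the chain carries two formal charges, positive on N7 and negative on N2. C1 belongs to a six-membered carbon ring. Between C1 and the ring carbon that bears the side chain stands one ring carbon with its hydrogen. That side chain is a methylene joined through oxygen to an acetate ester. Written out, the reaction is `CC(=O)OCc1ccc[c:1]([C:3](=O)[N:4]=[N+:7]=[N-:2])c1>>CC(=O)OCc1ccc[c:1]([N:4]=[C:3]=O)c1.[N:7]#[N:2]`.

The step drawn here, read from left to right, is a Curtius rearrangement.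

What are the molecules? On the left stands one, `CC(=O)OCc1cccc(C(=O)N=[N+]=[N-])c1`, an acyl azide with the ester side chain on its ring. On the right stand two: `CC(=O)OCc1cccc(N=C=O)c1`, an isocyanate, and `N#N`, dinitrogen.

Which bonds break? You can find two of them. C1-C3 breaks, which parts the ring from the carbonyl carbon. N4-N7 breaks, which parts the chain of nitrogens and releases N7 and N2 as a molecule of their own. Which bond forms? There is one, C1-N4. And which bonds change their order? C3-N4 rises to a double bond. N7-N2, drawn as a double bond on the left, is a triple bond on the right. Both formal charges of the chain are gone in the products. The methylene, the acetate ester and the other ring carbons take part in none of these changes.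

What is new in the isocyanate? The ring carbon C1 now bears N4, and C3 stands between N4 and its oxygen, with a double bond to each.

In this class one molecule passes through the saddle point; level, geometries and harmonic frequencies: B3LYP-D3(BJ)/def2-SVP; an ideal gas, 298.15 K, 1 atm; barriers count from the reactant at its lowest located minimum.

The Gibbs free energy of activation is the electronic barrier plus the changes in zero-point energy and thermal enthalpy, plus the entropy term, which is minus the temperature times the change in entropy.

41.0 kcal/mol in electronic energy, 35.7 kcal/mol in free energy: a correction of -5.3 kcal/mol.

One molecule keeps its translation and nearly all its rotation: the entropy term alone comes to -2.7 kcal/mol.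

Four in five of 220 counted reactions of the class show a correction from -4.9 kcal/mol to -3.1 kcal/mol, median -3.6 kcal/mol; here it lies under that range.

Taking 3.6 kcal/mol off the electronic barrier of each of these reactions gave the one in free energy to within 1.3 kcal/mol in at least four cases in five: the margin to keep.

Here: 41.0 kcal/mol less 3.6 kcal/mol leaves 37.4 kcal/mol, against 35.7 kcal/mol computed: 1.7 kcal/mol apart, outside the margin. On the same geometries the more reliable ωB97M-V/def2-TZVP gives this step an electronic barrier of 31.8 kcal/mol.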